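`C[S@@:3](=[O:1])[C:5]1([CH3:8])CCCCCC1`

H8-O1 has to form, and H8-C8 and C5-S3 have to break. The whole change on one line: `C[S@@:3](=[O:1])[C:5]1([CH3:8])CCCCCC1>>C[S:3][OH:1].C1CCC[C:5](=[CH2:8])CC1`. As drawn, from left to right, this step is a sulfoxide syn elimination.

Start with what the drawing tells a synthetic chemist. S3 carries a methyl group and O1, and it is joined to C5. C5 has no hydrogen of its own: it is bonded to S3, to C8 and to two ring carbons. C8 is a methyl carbon, and H8 is one of its hydrogens. The ring in the starting sulfoxide has seven carbons. In the drawing, O1 starts on S3 and stays on S3, and S3 keeps its methyl group. H8 moves from C8 to O1, S3 parts from C5, S3-O1 drops to a single bond, and C8-C5 rises to a double bond. That new double bond stands outside the ring, between C5 and C8. One neutral molecule gives two neutral molecules. On the right stand `C[S:3][OH:1]`, with O1 holding the former H8, and `[CH2:8]=[C:5]1CCCCCC1`, with C8 as the methylene end on the ring.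

Two notes on the numbers. The bond orders are of Wiberg's kind, in the IAO basis. Unless something else is named, barriers are counted from the minimum at the reactant end of the path and given in electronic energy, in the gas phase, at B3LYP-D3(BJ)/def2-SVP.

Begin the path by looking at H8, O1 and S3. At 1% of the stretch of the path in which the bonds change, the electronic energy at B3LYP-D3(BJ)/def2-SVP in the gas phase is 6.2 kcal/mol above the minimum at the reactant end of the path, with H8-O1 at 2.01 Å (bond order 0.05), H8-C8 at 1.11 Å (0.90), C5-S3 at 2.04 Å (0.73).

Where does the transition state lie? The transition state lies at 57% of the stretch of the path in which the bonds change.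

What do H8 and C5-S3 look like at that point? At 57% of the stretch of the path in which the bonds change, the electronic energy at B3LYP-D3(BJ)/def2-SVP in the gas phase is 22.1 kcal/mol above the minimum at the reactant end of the path, with H8-O1 at 1.30 Å (bond order 0.39), H8-C8 at 1.31 Å (0.50), C5-S3 at 2.56 Å (0.33).

How high is the barrier? The climb comes out as a 22.1 kcal/mol barrier in electronic energy above the minimum at the reactant end of the path at B3LYP-D3(BJ)/def2-SVP in the gas phase. Next to it stands a 34.3 kcal/mol barrier in electronic energy above the minimum at the reactant end of the path at ωB97M-V/def2-TZVP//B3LYP-D3(BJ)/def2-SVP in the gas phase.

How far have the drawn bonds moved at the transition state? The three forming and breaking bonds have made 52% of their change in bond order at the transition state, on average: by that measure (under 40% early, over 60% late) it is central; where it lies on the way, in per cent of the stretch, is another measure.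

Do H8-C8 and H8-O1 change together or one after the other? Along the path H8-C8 and H8-O1 change together. H8-C8 and H8-O1 are about equally far along at the transition state. The path has a single stage.

At what point is each drawn bond half changed? H8-O1 is half changed at 58% of the stretch of the path in which the bonds change, H8-C8 is half changed at 58% of that stretch, and C5-S3 is half changed at 54% of that stretch.

Now look again at H8, O1 and S3. At 100% of the stretch of the path in which the bonds change, the electronic energy at B3LYP-D3(BJ)/def2-SVP in the gas phase is 8.7 kcal/mol above the minimum at the reactant end of the path, with H8-O1 at 0.99 Å (bond order 0.78), H8-C8 at 1.88 Å (0.08), C5-S3 at 2.93 Å (0.05).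

At 100% of that stretch the path is not yet at its end: the energy there lies 7.3 kcal/mol above the minimum at the product end of the path. The whole step carries a 1.4 kcal/mol reaction energy in electronic energy between the minima at the two ends of the path at B3LYP-D3(BJ)/def2-SVP in the gas phase. The def2-SVP basis is too small for the bonds of oxidised sulfur. This step's reaction energy is better taken from ωB97M-V/def2-TZVP, which on the same geometries gives +10.8 kcal/mol.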